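Student: When these two molecules meet, which one gives electrons to the other, and how does the ring get made?

Tutor: Begin with the frontier orbitals of the two molecules in this reaction: `FC(F)[C:5]#[N+:4][CH2-:9].CC[C:7](C(F)(F)F)=[O:1]>>CC[C@:7]1(C(F)(F)F)[C:5](C(F)F)=[N:4][CH2:9][O:1]1`. Partner A is `[CH2-:9][N+:4]#[C:5]C(F)F`, which bears N4, C5 and C9, and partner B is `CC[C:7](=[O:1])C(F)(F)F`, which bears O1 and C7. As drawn, from left to right, this step is a 1,3-dipolar cycloaddition of a nitrile ylide to a carbonyl group. Each molecule has a filled and an empty frontier orbital. Two pairings therefore need checking. For electrons leaving partner A, set the HOMO of partner A at -6.3 eV at B3LYP-D3(BJ)/def2-SVP beside the LUMO of partner B at -1.6 eV at B3LYP-D3(BJ)/def2-SVP. The opposite pairing takes the HOMO of partner B at -7.8 eV at B3LYP-D3(BJ)/def2-SVP and the LUMO of partner A at -1.1 eV at B3LYP-D3(BJ)/def2-SVP. Now compare the two: the gap from the HOMO of partner B to the LUMO of partner A at B3LYP-D3(BJ)/def2-SVP, 6.7 eV, is larger than the gap from the HOMO of partner A to the LUMO of partner B at B3LYP-D3(BJ)/def2-SVP, 4.7 eV.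

With the orbitals in view, look at the atoms themselves. In partner A, C9 is the methylene end, with a formal negative charge next to the positive N4. C5 is triply bonded to N4 and carries the difluoromethyl group. In partner B, C7 is double-bonded to O1 and carries the trifluoromethyl group and an ethyl group. Two new bonds are needed, C5-C7 and C9-O1. The product has a five-membered ring of O1, C7, C5, N4 and C9, and C7-O1 drops to a single bond while C5-N4 drops to a double bond. The bond orders are of Wiberg's kind, in the IAO basis and the charges are IAO charges, at B3LYP-D3(BJ)/def2-SVP.

Do both new bonds grow at one pace, or has one of them come further at the transition state? The saddle point shows lengths of 2.13 Å for C5-C7 and 2.42 Å for C9-O1 at the transition state. The product end has C5-C7 measuring 1.54 Å at the product end of the path and C9-O1 measuring 1.43 Å. At the saddle point, the forming bonds stand as C5-C7 with a bond order of 0.34 at the transition state and C9-O1 with a bond order of 0.16. Among the existing bonds, the calculation has C7-O1 with a bond order of 1.60 and C9-N4 with a bond order of 1.61. C5-C7 has made 33% of its change in bond order, and C9-O1 has made 16% of its change in bond order. C5-C7 is further along than C9-O1 at the transition state. On average the two forming bonds stand at 24% of their change in bond order at the transition state, and the transition state is early.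

Back to your question: where does the charge go? Partner A has given up 0.29 e of charge at the transition state, and partner B has taken up 0.29 e of charge at the transition state. Within partner B, the path runs from O1 with a charge of -0.39 e at the reactant end of the path to O1 with a charge of -0.49 e at the transition state.

That leaves the energy. How high is the climb, and where does the step end? Energies are given in free energy (harmonic, 1 M) at ωB97M-V/def2-TZVP//B3LYP-D3(BJ)/def2-SVP in the gas phase and a barrier is counted from the complex of the two partners, unless something else is named. The calculation gives a 7.3 kcal/mol barrier above the complex of the two partners, in free energy (harmonic, 1 M) at ωB97M-V/def2-TZVP//B3LYP-D3(BJ)/def2-SVP in the gas phase. The step ends with a reaction energy of -47.1 kcal/mol between the minima at the two ends of the path, in free energy (harmonic, 1 M) at ωB97M-V/def2-TZVP//B3LYP-D3(BJ)/def2-SVP in the gas phase.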